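`O=[C:9]=[CH:5]Br.N#Cc1cccc([CH:1]=[O:6])c1`

How high is the barrier for this ring closure, and how much does that number depend on the level of theory?

Let us take it slowly and begin with the bonds. Two bonds have to be made: C5-C1 and C9-O6. C5-C9, the double bond of the ketene `O=[C:9]=[CH:5]Br`, drops to a single bond. C1-O6, the double bond of the aldehyde `N#Cc1cccc([CH:1]=[O:6])c1`, also drops to a single bond. C5 carries the bromine, and C1 is bonded to a benzene ring with a cyano group in the meta position. The product `N#Cc1cccc([C@H:1]2[O:6][C:9](=O)[C@@H:5]2Br)c1` holds a four-membered ring. In that ring, C1 is bonded to C5 and O6, and C9 is bonded to C5 and O6.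

All of these changes belong to the same step. Its saddle point and the minima on both sides were optimised at B3LYP-D3(BJ)/def2-SVP, and every other level here is a single-point energy on those geometries. That leaves some open questions. How high is the barrier at the geometry's own level? What do the other levels give for these same structures? How far does each stand from the geometry's own level?

What follows is electronic energy at B3LYP-D3(BJ)/def2-SVP in the gas phase wherever nothing else is named, with each barrier counted from the separated molecules. On that basis, the saddle point carries a barrier in electronic energy above the separated molecules at B3LYP-D3(BJ)/def2-SVP in the gas phase that comes to 11.9 kcal/mol.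

Now take the other levels in turn, one functional after another and one basis set after another. The same saddle point carries a barrier in electronic energy above the separated molecules at B3LYP/6-31G(d)//B3LYP-D3(BJ)/def2-SVP in the gas phase that comes to 15.6 kcal/mol. Changing the basis set brings a barrier in electronic energy above the separated molecules at B3LYP/def2-SVP//B3LYP-D3(BJ)/def2-SVP in the gas phase that comes to 16.5 kcal/mol. The next functional, with its own basis set, brings a barrier in electronic energy above the separated molecules at M06-2X/def2-TZVP//B3LYP-D3(BJ)/def2-SVP in the gas phase that comes to 18.7 kcal/mol. After that stands a barrier in electronic energy above the separated molecules at ωB97M-V/def2-TZVP//B3LYP-D3(BJ)/def2-SVP in the gas phase that comes to 18.6 kcal/mol. The remaining level gives a barrier in electronic energy above the separated molecules at ωB97X-D/def2-TZVP//B3LYP-D3(BJ)/def2-SVP in the gas phase that comes to 19.2 kcal/mol.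

What about the two ends of the reaction, ketene and aldehyde on one side and the ring on the other? The geometry's own level gives a reaction energy of -31.7 kcal/mol in electronic energy between the separate, relaxed molecules of the two sides at B3LYP-D3(BJ)/def2-SVP in the gas phase. The next two levels give a reaction energy of -27.6 kcal/mol in electronic energy between the separate, relaxed molecules of the two sides at B3LYP/6-31G(d)//B3LYP-D3(BJ)/def2-SVP in the gas phase and a reaction energy of -26.1 kcal/mol in electronic energy between the separate, relaxed molecules of the two sides at B3LYP/def2-SVP//B3LYP-D3(BJ)/def2-SVP in the gas phase. Then come a reaction energy of -31.5 kcal/mol in electronic energy between the separate, relaxed molecules of the two sides at M06-2X/def2-TZVP//B3LYP-D3(BJ)/def2-SVP in the gas phase and a reaction energy of -33.3 kcal/mol in electronic energy between the separate, relaxed molecules of the two sides at ωB97M-V/def2-TZVP//B3LYP-D3(BJ)/def2-SVP in the gas phase. The series closes with a reaction energy of -32.1 kcal/mol in electronic energy between the separate, relaxed molecules of the two sides at ωB97X-D/def2-TZVP//B3LYP-D3(BJ)/def2-SVP in the gas phase.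

Back to the saddle point, and to the distance of each level from the geometry's own, in the same order. In electronic energy in the gas phase, the change from B3LYP-D3(BJ)/def2-SVP to B3LYP/6-31G(d)//B3LYP-D3(BJ)/def2-SVP raises the barrier, counted from the separated molecules, by 3.6 kcal/mol. Turning to the next functional, in electronic energy in the gas phase, the change from B3LYP-D3(BJ)/def2-SVP to M06-2X/def2-TZVP//B3LYP-D3(BJ)/def2-SVP raises the barrier, counted from the separated molecules, by 6.8 kcal/mol. Next in line, in electronic energy in the gas phase, the change from B3LYP-D3(BJ)/def2-SVP to ωB97M-V/def2-TZVP//B3LYP-D3(BJ)/def2-SVP raises the barrier, counted from the separated molecules, by 6.7 kcal/mol. For the remaining level, in electronic energy in the gas phase, the change from B3LYP-D3(BJ)/def2-SVP to ωB97X-D/def2-TZVP//B3LYP-D3(BJ)/def2-SVP raises the barrier, counted from the separated molecules, by 7.3 kcal/mol.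

One question remains: what does the dispersion term inside the geometry's own level do to this barrier? At B3LYP-D3(BJ)/def2-SVP, in electronic energy, the D3(BJ) dispersion term lowers the barrier, counted from the separated molecules, by 4.6 kcal/mol.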